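`CC(C)/[CH:1]=[N+:2](\C)[CH2-:3].CC[C:7]#[CH:8]`

Five atoms make up the ring in which the bonds change: C1, N2 and C3 on one side, C7 and C8 on the other. Here is the step as drawn: `CC(C)/[CH:1]=[N+:2](\C)[CH2-:3].CC[C:7]#[CH:8]>>CC[C:7]1=[CH:8][CH2:3][N:2](C)[C@H:1]1C(C)C`.

The step drawn here, read from left to right, is a 1,3-dipolar cycloaddition of an azomethine ylide to an alkyne.

Start with the left-hand partner, `[CH2-:3]/[N+:2](C)=[CH:1]/C(C)C`. C1 carries the isopropyl group and one hydrogen, and it is double-bonded to N2, which carries a methyl group and the formal positive charge. C3 is a methylene end with the formal negative charge, joined to N2 by a single bond. The other partner, `[CH:8]#[C:7]CC`, is a terminal alkyne: C8 has its hydrogen, C7 has the ethyl group, and a triple bond holds the two carbons together.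

Two bonds form: C1-C7 and C3-C8. C1-N2 drops to a single bond, and the triple bond C7-C8 ends up as the ring double bond. The product, `CC[C:7]1=[CH:8][CH2:3][N:2](C)[C@H:1]1C(C)C`, is a five-membered ring holding one nitrogen. In it the methyl group stays on N2, the isopropyl group stays on C1 and the ethyl group stays on C7. The ethyl-bearing carbon C7 ends up beside C1, and C8 with its hydrogen ends up beside C3.

Nothing in the drawing says how high the climb is or where along the way the transition state sits; that takes the calculation. Some ground rules for the numbers: unless the sentence names something else, read every energy as electronic energy at B3LYP-D3(BJ)/def2-SVP in the gas phase and every barrier as measured from the complex of the two partners. Bond orders are Wiberg bond orders in the IAO basis. Along the path the bonds change in one stage.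

The pairs to watch are C1 with C7 and C3 with C8. The point at 25% of the stretch of the path in which the bonds change has an electronic energy at B3LYP-D3(BJ)/def2-SVP in the gas phase of 5.0 kcal/mol above the complex of the two partners, with 2.68 Å for C1-C7 (bond order 0.16), 2.51 Å for C3-C8 (0.19).

Where does the transition state lie? 26% of the stretch of the path in which the bonds change lies before the transition state. How high is the climb to it? The calculation gives a 4.9 kcal/mol barrier above the complex of the two partners, in electronic energy at B3LYP-D3(BJ)/def2-SVP in the gas phase. Beside it stands a 6.0 kcal/mol barrier above the complex of the two partners, in electronic energy at ωB97M-V/def2-TZVP//B3LYP-D3(BJ)/def2-SVP in the gas phase. And judged by bond order, how far have the two forming bonds come at that saddle point? Early or late is judged here by the bond orders: on average the two forming bonds have come 18% of their way at the transition state (early under 40%, late over 60%), which makes it early; the place on the way, in per cent of the stretch, is a second measure.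

Then come back to C1-C7 and C3-C8. The point at 97% of the stretch of the path in which the bonds change has an electronic energy at B3LYP-D3(BJ)/def2-SVP in the gas phase of 54.7 kcal/mol below the complex of the two partners, with 1.78 Å for C1-C7 (bond order 0.88), 1.54 Å for C3-C8 (0.99). The path goes on beyond the point at 97% of that stretch: the energy there is still 19.3 kcal/mol above the minimum at the product end of the path. The step as drawn comes out at a -74.0 kcal/mol reaction energy between the minima at the two ends of the path, in electronic energy at B3LYP-D3(BJ)/def2-SVP in the gas phase.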